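`COC[CH2:6][OH:3].CC(C)C[N:1]=[CH2:2]>>COC[CH:6]=[O:3].CC(C)C[NH:1][CH3:2]`

`COC[CH2:6][OH:3].Clc1cccc([N:1]=[CH2:2])c1>>COC[CH:6]=[O:3].Clc1cccc([NH:1][CH3:2])c1`

Each of the two reactions drawn here, read from left to right, is an uncatalysed transfer of two hydrogens from an alcohol to an imine.

A single group separates the two reactions: the substituent on N1, an atom that gains a bond in the reaction, which is an isobutyl group in the isobutyl member and a 3-chlorophenyl group in the 3-chlorophenyl member. In the isobutyl member, N1 is bonded to a methylene carbon that leads to a carbon bearing two methyl groups; in the 3-chlorophenyl member, N1 is bonded directly to a benzene ring, with chlorine meta to that ring carbon. In both members the imine's partner is methoxyethanol, a carbon chain that ends in a methoxy group and in a hydroxyl group, O3 with H3; C6 carries O3 and H6. The imine has C2, a terminal methylene carbon, double-bonded to N1. H6-C2 and H3-N1 form, while H6-C6 and O3-H3 break. C6-O3 rises to a double bond and C2-N1 drops to a single bond. The products are methoxyacetaldehyde, with C6 as its aldehyde carbon, and a secondary amine in which N1 carries the former H3, a methyl group made of C2 and the former H6, and the varied group.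

The geometries come from B3LYP-D3(BJ)/def2-SVP for both kinds of energy, the harmonic frequencies from the same level; every barrier below is computed at B3LYP-D3(BJ)/def2-SVP in the gas phase; either member's barrier starts from the separated molecules; at 1.0 kcal/mol or less a gap counts as too close to call; for the free energies every molecule counts as an ideal gas at 1 atm and 298.15 K; at the saddle point the two molecules move as one: of two molecules' translation and rotation only one molecule's is left, and the free energy counts that loss where the electronic energy does not. The isobutyl member's barrier stands at 20.3 kcal/mol and the 3-chlorophenyl member's at 17.5 kcal/mol in electronic energy: the two lie 2.8 kcal/mol apart, and the 3-chlorophenyl member has the lower barrier. In free energy the calculation gives 29.9 kcal/mol for the isobutyl member and 27.2 kcal/mol for the 3-chlorophenyl member; the gap is 2.7 kcal/mol, and the lower barrier is the 3-chlorophenyl member's. Going from electronic energy to free energy, the barrier of the isobutyl member moves by +9.6 kcal/mol, that of the 3-chlorophenyl member by +9.7 kcal/mol; the gap, the 3-chlorophenyl member's barrier less the isobutyl member's, goes from -2.8 kcal/mol to -2.7 kcal/mol: a move of 0.1 kcal/mol. Taking the counted pairs of the class together, 192 pairs of 189 reactions, the median size of a barrier's move is 10.4 kcal/mol, that of a gap's move 0.4 kcal/mol; 1.0 kcal/mol or less is the move of eight gaps in ten; of the 103 pairs with a called gap in electronic energy the order is the same in free energy for 88, the other way round for none and too close to call for 15; this pair is among those counted. For a further pair of this class, the estimate of the gap in free energy is the gap in electronic energy, to within 1.0 kcal/mol in eight cases of ten; against a gap's 0.4 kcal/mol, a barrier's own median move is 10.4 kcal/mol: twice as much or more; what is counted is what the change of the kind of energy does to a pair's gap, not the error of the harmonic treatment. This pair's gap moves by 0.1 kcal/mol, within the allowance of 1.0 kcal/mol; the order of the two holds, with the 3-chlorophenyl member the lower in electronic energy as in free energy.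

How often such an estimate holds was counted on some computed cases of the class; for further cases it may hold less often.

Outside that comparison, on the same geometries, the more reliable ωB97M-V/def2-TZVP gives electronic barriers of 31.3 kcal/mol for the isobutyl member and 28.8 kcal/mol for the 3-chlorophenyl member.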